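How far along its path does the saddle point of this step lie, and where does that place the step among others of its class? Begin at the reactant end of the path, before any bond has started to change. The step as drawn is `F[C@H:7]1[CH2:3][CH:5]=[N:1]1>>F/[CH:7]=[N:1]/[CH:5]=[CH2:3]`. The step drawn here, read from left to right, is a four-electron ring opening of a 1-azetine.

The reactant, `F[C@H:7]1[CH2:3][CH:5]=[N:1]1`, is a four-membered ring of three carbons and one nitrogen. Going round it, N1 carries a double bond to C5, C5 is joined by a single bond to C3, C3 is joined by a single bond to C7, and C7 closes the ring with a single bond back to N1. C5 bears one hydrogen and C3 is a methylene carbon with two hydrogens. C7 bears one hydrogen and the fluorine, and it is the one stereocentre drawn. The fluorine is the only group on the ring other than hydrogen, and it stands on C7, an end of the bond that breaks. C7 is also bonded directly to the nitrogen.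

The product, `F/[CH:7]=[N:1]/[CH:5]=[CH2:3]`, is an open chain running C7, N1, C5, C3. The fluorine stays on C7, now a doubly bonded carbon with one hydrogen, and the stereocentre of the reactant is gone. C3 is a terminal methylene end, and the nitrogen stands inside the chain, between C7 and C5.

Reading from one structure to the other gives the account of the step. C3-C7 breaks, and that opens the ring. C3-C5 rises to a double bond. N1-C7 rises to a double bond. C5-N1 drops to a single bond. One bond therefore breaks and none forms between atoms that were apart, while three bonds of the ring change their order. The reactant has one double bond in its skeleton and the product has two, with the nitrogen between them bonded doubly to C7 and singly to C5. The carbon-fluorine bond is the same single bond on both sides of the arrow, and every hydrogen stays on its carbon.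

How high is the saddle point, and how far has C3-C7 come there?

Energies are electronic, at B3LYP-D3(BJ)/def2-SVP in the gas phase, counted from the minimum at the reactant end of the path; how far a bond has come means the share made of its change in Wiberg bond order between the path's two ends. 26.3 kcal/mol up to the saddle point, -12.3 kcal/mol from end to end of the path. At the saddle point C3-C7 measures 2.06 Å (bond order 0.55). There the breaking bond has come 46% of its way; in its class, 284 steps computed alike, the median is 46% and eight of ten lie between 44% and 50%: this step lies inside that span. Halved at the median of their reaction energies, -6.2 kcal/mol, these steps show a median of 45% at the saddle points of the more downhill half and of 47% in the other half: in this class the bonds have come less far at the saddle points of the more downhill steps; this step is of the more downhill half. Its class beside two others computed alike, in the order of their median reaction energies; each gives that median and the median of how far the bonds have come at the saddle points: 165 steps of the kind a Curtius rearrangement: -47.7 kcal/mol, 35%; 120 steps of the kind a propargyl Claisen-type [3,3]-sigmatropic rearrangement to an allene: -24.9 kcal/mol, 38%; this step's own class, 284 steps: -6.2 kcal/mol, 46%. Within 4 points of the median of this step's class: there lie eight of ten or more of its steps, and so much a next step of the class has to allow for; less far the more downhill that next step is. At the more reliable ωB97M-V/def2-TZVP the median reaction energy for the Curtius rearrangement would be about -56 kcal/mol in place of -47.7 kcal/mol.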